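Substituents mark the reacting carbons of the azine `COC[c:6]1[n:3][n:5][cH:1][n:4][n:10]1`: C6 carries a methoxymethyl group, attached through its methylene carbon, and C1 carries a hydrogen. Its partner is ethyne, `[CH:7]#[CH:11]`, whose carbons C7 and C11 each carry one hydrogen. The product as drawn is `COC[C@:6]12[N:3]=[N:5][C@H:1]([N:4]=[N:10]1)[CH:11]=[CH:7]2`. The step drawn here, read from left to right, is a Diels-Alder reaction of an azine with an alkyne. The azine is a six-membered ring of two carbons and four nitrogens. The ring runs C6, N3, N5, C1, N4, N10 and returns to C6. C6 and C1 stand across the ring from each other, each flanked by two nitrogens. On the product side, two new bonds appear: C6-C7 forms at one carbon of the ethyne, and C1-C11 forms at the other. No bond between two atoms is gone outright. The two ethyne carbons now bridge C6 and C1, and the product is bicyclic, with C6 and C1 as its bridgeheads, joined by three links of two atoms each. C7-C11 drops from a triple to a double bond. C6-N3, C6-N10, C1-N4 and C1-N5 each drop to a single bond. N3-N5 and N4-N10 each rise to a double bond. Both levels are run on one set of geometries, from B3LYP-D3(BJ)/def2-SVP; all energies are electronic energies in the gas phase; a reaction energy is the difference between the separate, relaxed molecules of the two sides. This step's reaction energy reads -45.0 kcal/mol at B3LYP-D3(BJ)/def2-SVP and -39.5 kcal/mol at B3LYP-D3(BJ)/def2-TZVP: a shift of +5.5 kcal/mol. For this class (182 counted steps), the same change of level shifts the reaction energy by +5.2 kcal/mol in the median, by +4.1 kcal/mol to +6.1 kcal/mol in eight of ten; this step, one of those counted, lies inside that span. For a further step of this class, the reaction energy at B3LYP-D3(BJ)/def2-TZVP is estimated as the one at B3LYP-D3(BJ)/def2-SVP plus 5.2 kcal/mol; 1.1 kcal/mol is the margin, that span's farthest reach from its median; it is the shift's spread that the margin measures: how near either level comes to the true value is another matter. For this step the rule yields -45.0 kcal/mol plus 5.2 kcal/mol, that is -39.8 kcal/mol; the calculation at B3LYP-D3(BJ)/def2-TZVP has -39.5 kcal/mol; the difference, 0.3 kcal/mol, is inside the margin; if the 5.2 kcal/mol is left out, the gap comes to 5.5 kcal/mol.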